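On seeing `C[C:4](C)=[CH:1][N+](=O)[O-].Fc1ccc([C:7](=[O:3])[O:9][OH:5])cc1>>C[C:4]1(C)[C@@H:1]([N+](=O)[O-])[O:5]1.Fc1ccc([C:7]([OH:3])=[O:9])cc1` the forecaster thought of O5 delivered to C1 and C4 at once. The step drawn here, read from left to right, is an epoxidation of an alkene by a peracid (the Prilezhaev reaction). Partner A is `C[C:4](C)=[CH:1][N+](=O)[O-]`, which bears C1 and C4, and partner B is `[O:3]=[C:7]([O:9][OH:5])c1ccc(F)cc1`, which bears O3, O5, C7, O9 and H5.

In the drawing, C1 carries the nitro group and C4 carries two methyl groups. O5 is the end atom of the peroxide link, joined to O9 and H5, and O9 sits on C7, which also bears O3 and the fluorinated ring. Reading across the arrow, C4-O5, C1-O5 and H5-O3 form, while O5-H5 and O5-O9 break.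

The forecaster reasoned that the nitro group on C1 would pull density out of the double bond. An alkene poor in electrons should donate less to the electrophilic peracid oxygen, and the barrier should stand clearly above that of an ordinary alkyl alkene. The fluorine on the ring was expected to give the leaving fragment a small help. O5-O9 was expected to be considerably stretched at the transition state and still some way from broken. H5 should stay largely attached to O5. The forecaster argued that the proton transfer would be completed only once carboxylate character had developed past the barrier. The forecaster judged that an electron-poor alkene would need more progress along the coordinate before its new carbon-oxygen bonds were well developed. Proton transfer and oxygen-oxygen cleavage should still be partial at that point. The forecaster concluded that the transition state would be central.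

The structure at the top of the path has a single imaginary frequency of 469i cm-1. That motion is spread over the reacting bonds: C1-O5 makes up 34% of the stretching of the several forming and breaking bonds in the imaginary mode, O5-O9 makes up 32% of the stretching of the several forming and breaking bonds in the imaginary mode and C4-O5 makes up 27% of the stretching of the several forming and breaking bonds in the imaginary mode. The two bonds of the migrating hydrogen appear in it as well: H5-O3 makes up 6% of the stretching of the several forming and breaking bonds in the imaginary mode, and O5-H5 makes up 1% of the stretching of the several forming and breaking bonds in the imaginary mode.

Take the link between the two oxygens, the bond that must break on the peracid. The optimised structures have O5-O9 measuring 1.42 Å at the reactant end of the path and then O5-O9 measuring 1.85 Å at the transition state. The forecast of 1.85 Å for O5-O9 is exactly the calculated value and counts as a hit.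

The hydrogen is the next atom to follow, and it has two bonds to watch: the one to O5 and the one to O3. The bond it leaves starts from O5-H5 measuring 0.99 Å at the reactant end of the path and stands at O5-H5 measuring 1.03 Å at the transition state. The bond to O3 has H5-O3 measuring 0.98 Å at the product end of the path, and the saddle point has H5-O3 measuring 1.53 Å at the transition state. On this distance, the forecast of 1.45 Å for H5-O3 is 0.08 Å shorter than the calculated value and counts as a hit.

The alkene side remains. C4-O5 at the transition state, 2.01 Å, and C1-O5, 2.02 Å, are about the same. The finished ring has C4-O5 measuring 1.46 Å at the product end of the path and C1-O5 measuring 1.38 Å.

For the bonding itself, the bond orders are of Wiberg's kind, in the IAO basis and the charges are IAO charges, at B3LYP-D3(BJ)/def2-SVP. On the carbon side, the bond order of C4-O5 at the transition state, 0.31, and that of C1-O5, 0.34, are about the same. Around the transferred oxygen, the bond order of O5-H5 at the transition state, 0.66, is larger than that of O5-O9, 0.50. The neighbouring bonds of the two skeletons show C4-C1 with a bond order of 1.37 at the transition state, O9-C7 with a bond order of 1.32 and C7-O3 with a bond order of 1.52.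

Bond orders also allow each change to be placed on a scale from one end of the path to the other. C4-O5 stands at 36% of its change in bond order, and C1-O5 stands at 35% of its change in bond order. H5-O3 stands at 26% of its change in bond order, and O5-H5 stands at 15% of its change in bond order. O5-O9 stands at 49% of its change in bond order. Along the path O5-O9 changes before H5-O3. On average the several forming and breaking bonds stand at 32% of their change in bond order at the transition state. As to the overall look of the structure, the blind forecast that the transition state would be central does not hold: the transition state is early.

Charge is the next matter. Partner A has given up 0.31 e of charge at the transition state, and partner B has taken up 0.31 e of charge at the transition state. At O9 the calculation has O9 with a charge of -0.19 e at the reactant end of the path and then O9 with a charge of -0.35 e at the transition state.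

That leaves the energies. Here what follows is enthalpy at ωB97M-V/def2-TZVP on geometries from B3LYP-D3(BJ)/def2-SVP in the gas phase wherever nothing else is named, with each barrier counted from the complex of the two partners. The price of reshaping the two molecules comes in unequal parts: the electronic distortion energy of partner A at B3LYP-D3(BJ)/def2-SVP in the gas phase, 2.2 kcal/mol, is smaller than that of partner B, 29.8 kcal/mol. Set against that stands an electronic interaction energy of -17.1 kcal/mol between the two distorted partners at the transition state at B3LYP-D3(BJ)/def2-SVP in the gas phase. The step as a whole comes with a reaction energy of -54.2 kcal/mol in enthalpy between the minima at the two ends of the path at ωB97M-V/def2-TZVP//B3LYP-D3(BJ)/def2-SVP in the gas phase. One height for the climb is a 14.8 kcal/mol barrier in electronic energy above the separated molecules at B3LYP-D3(BJ)/def2-SVP in the gas phase. The height at the centre of this discussion is a 30.7 kcal/mol barrier in enthalpy above the complex of the two partners at ωB97M-V/def2-TZVP//B3LYP-D3(BJ)/def2-SVP in the gas phase. The blind forecast of 19.0 kcal/mol for the barrier in enthalpy above the complex of the two partners at ωB97M-V/def2-TZVP//B3LYP-D3(BJ)/def2-SVP in the gas phase lies 11.7 kcal/mol under the calculated value.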